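`C=C[C:2]#[N+:5][O-:9].FC(F)(F)Oc1cccc([CH:1]=[O:8])c1`

In the first partner, the reacting carbon C2 carries a vinyl group and is joined by a triple bond to N5, which bears a formal positive charge; the terminal O9 next to it bears a formal negative charge. In the second partner, the reacting carbon C1 is an aldehyde carbon. It carries one hydrogen, a double bond to O8 and a benzene ring, and that ring has a trifluoromethoxy group in the meta position. The reaction as drawn is `C=C[C:2]#[N+:5][O-:9].FC(F)(F)Oc1cccc([CH:1]=[O:8])c1>>C=C[C:2]1=[N:5][O:9][C@H:1](c2cccc(OC(F)(F)F)c2)[O:8]1`. The step drawn here, read from left to right, is a 1,3-dipolar cycloaddition of a nitrile oxide to a carbonyl group. Two bonds form, C2-O8 and O9-C1. The molecule on the right contains a ring of five atoms, C2, N5, O9, C1 and O8, and it has no formal charges. O8-C1 drops to a single bond, and C2-N5 is drawn as a double bond in the ring.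

How high is the saddle point on the way to this ring? And how does that height depend on the kind of energy, the method and the medium? What follows is electronic energy at ωB97M-V/def2-TZVP on geometries from B3LYP-D3(BJ)/def2-SVP in the gas phase wherever nothing else is named, with each barrier counted from the complex of the two partners. On that footing, the calculation gives the step a barrier in electronic energy above the complex of the two partners at ωB97M-V/def2-TZVP//B3LYP-D3(BJ)/def2-SVP in the gas phase that comes to 18.0 kcal/mol.

With zero-point energy the step shows a barrier in electronic energy with zero-point energy above the complex of the two partners at ωB97M-V/def2-TZVP//B3LYP-D3(BJ)/def2-SVP in the gas phase that comes to 17.9 kcal/mol. The enthalpy of activation is the enthalpy difference between the saddle point and its starting minimum, which is the electronic difference plus the zero-point and thermal terms. The next entry is a barrier in enthalpy above the complex of the two partners at ωB97M-V/def2-TZVP//B3LYP-D3(BJ)/def2-SVP in the gas phase that comes to 16.9 kcal/mol. At the geometry's own level, going from electronic energy to enthalpy at B3LYP-D3(BJ)/def2-SVP in the gas phase lowers the barrier, counted from the complex of the two partners, by 1.1 kcal/mol. Free energy brings a barrier in free energy (harmonic, 1 atm) above the complex of the two partners at ωB97M-V/def2-TZVP//B3LYP-D3(BJ)/def2-SVP in the gas phase that comes to 18.6 kcal/mol. The treatment of the low modes brings a barrier in free energy (low modes after Grimme, 1 atm) above the complex of the two partners at ωB97M-V/def2-TZVP//B3LYP-D3(BJ)/def2-SVP in the gas phase that comes to 18.6 kcal/mol. The standard state is the last choice here, and the harmonic treatment then gives a barrier in free energy (harmonic, 1 M) above the complex of the two partners at ωB97M-V/def2-TZVP//B3LYP-D3(BJ)/def2-SVP in the gas phase that comes to 18.6 kcal/mol. Its counterpart with treated low modes is a barrier in free energy (low modes after Grimme, 1 M) above the complex of the two partners at ωB97M-V/def2-TZVP//B3LYP-D3(BJ)/def2-SVP in the gas phase that comes to 18.6 kcal/mol.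

The next question returns to electronic energy and keeps the structures fixed while the method is exchanged. Across the methods, the barrier in electronic energy above the complex of the two partners in the gas phase, always with the saddle point and the minima on both sides as optimised at B3LYP-D3(BJ)/def2-SVP, comes to 18.2 kcal/mol at B3LYP-D3(BJ)/def2-SVP, 21.0 kcal/mol at M06-2X/def2-TZVP, 20.2 kcal/mol at ωB97X-D/def2-TZVP and 18.0 kcal/mol at ωB97M-V/def2-TZVP. Against the geometry's own level, in electronic energy in the gas phase, the change from B3LYP-D3(BJ)/def2-SVP to M06-2X/def2-TZVP//B3LYP-D3(BJ)/def2-SVP raises the barrier, counted from the complex of the two partners, by 2.8 kcal/mol. Likewise, in electronic energy in the gas phase, the change from B3LYP-D3(BJ)/def2-SVP to ωB97X-D/def2-TZVP//B3LYP-D3(BJ)/def2-SVP raises the barrier, counted from the complex of the two partners, by 2.0 kcal/mol.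

Two solvents remain, each in two continuum models. For the first solvent, going from the gas phase to a conductor-like polarizable continuum model of acetonitrile at B3LYP-D3(BJ)/def2-SVP, in electronic energy, moves the barrier, counted from the complex of the two partners, by 0.6 kcal/mol, which counts as about the same. The second model of that solvent adds this entry: going from the gas phase to the SMD (solvation model based on density) continuum model of acetonitrile at B3LYP-D3(BJ)/def2-SVP, in electronic energy, moves the barrier, counted from the complex of the two partners, by 0.8 kcal/mol, which counts as about the same. For the other solvent, going from the gas phase to a conductor-like polarizable continuum model of toluene at B3LYP-D3(BJ)/def2-SVP, in electronic energy, moves the barrier, counted from the complex of the two partners, by 0.3 kcal/mol, which counts as about the same. Its second model completes the set: going from the gas phase to the SMD (solvation model based on density) continuum model of toluene at B3LYP-D3(BJ)/def2-SVP, in electronic energy, moves the barrier, counted from the complex of the two partners, by 0.8 kcal/mol, which counts as about the same.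

Where does the path end, once the ring is closed? The path ends with a -19.3 kcal/mol reaction energy in electronic energy between the minima at the two ends of the path at B3LYP-D3(BJ)/def2-SVP in the gas phase. It also shows a -30.8 kcal/mol reaction energy in electronic energy between the minima at the two ends of the path at ωB97M-V/def2-TZVP//B3LYP-D3(BJ)/def2-SVP in the gas phase.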